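Which bonds have to be made and broken in `COC(=O)C[N+:4](=[CH2:7])[O-:9].NC(=O)[CH:2]=[CH2:8]>>COC(=O)C[N:4]1[CH2:7][CH2:8][C@@H:2](C(N)=O)[O:9]1`, with C7-C8 and O9-C2 as the new ones, and what is to be allowed for on the barrier of this step? The step drawn here, read from left to right, is a 1,3-dipolar cycloaddition of a nitrone to an alkene. The nitrone is the molecule with the three-atom unit C7, N4, O9. C7 is a methylene end, doubly bonded to N4. N4 carries the positive formal charge, and O9, bonded to N4 alone, carries the negative one. The third substituent on N4 is a methylene carbon that leads on to a methyl ester group, and this chain is drawn unchanged on both sides. The alkene is the primary amide of acrylic acid, with C8 and C2 as its two alkene carbons. C8 is the unsubstituted methylene end; C2 carries one hydrogen and the amide group, attached through its carbonyl carbon. The drawing fixes the pairing of the ends: the methylene end of the nitrone bonds to the methylene end of the alkene, and the oxygen bonds to the carbon with the amide group. Two bonds form, C7-C8 and O9-C2. No bond breaks outright. C7-N4 drops to a single bond, and C8-C2 drops to a single bond. N4-O9 is drawn as a single bond on both sides of the reaction. At the saddle point the reacting atoms form a ring of five atoms, and the arrangement is exo, with the amide carbonyl group s-cis to the reacting C8-C2 double bond. The product holds a new five-membered ring of N4, C7, C8, C2 and O9, with no formal charge at N4 or O9, and C2 is now a stereocentre bearing hydrogen, the amide group, O9 and C8. Gas phase, electronic energies, barriers from the complex of the two partners; the geometries come from B3LYP-D3(BJ)/def2-SVP. The two molecules first bind to a complex that lies 3.6 kcal/mol below them at B3LYP/def2-SVP; from the separated molecules the saddle point stands at 6.7 kcal/mol: the barriers here count from the complex, where the climb starts. The depth of the complex is no sharp number here: in a double-zeta basis close partners borrow each other's basis functions, and that lowers both the complex and the transition state by a few kcal/mol against the separated molecules. -1.7 kcal/mol: by so much this step's barrier moves from B3LYP/def2-SVP, 10.3 kcal/mol, to B3LYP-D3(BJ)/def2-SVP, 8.6 kcal/mol. In its class, 386 steps computed alike, the same change comes to -2.1 kcal/mol in the median and to between -3.4 kcal/mol and -1.1 kcal/mol in eight of ten: this step lies inside that span. What to allow for on a next step of this class computed alike: 1.3 kcal/mol around the barrier at B3LYP/def2-SVP with the class's median added, as in eight of ten or more of these steps. On this step itself 10.3 kcal/mol with the median added gives 8.2 kcal/mol, 0.4 kcal/mol from the 8.6 kcal/mol at B3LYP-D3(BJ)/def2-SVP: within that allowance; with nothing added the two barriers lie 1.7 kcal/mol apart; this step is itself among the 386 steps counted.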